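Which bonds have to be made and broken in `Brc1ccc([C:1]2=[CH:6][CH2:9][S:8][CH:2]=[CH:3]2)cc1>>Brc1ccc(/[C:1]([CH:6]=[CH2:9])=[CH:3]/[CH:2]=[S:8])cc1`, starting from S8-C9? The step drawn here, read from left to right, is a six-electron ring opening of a 2H-thiopyran, in which the bond from sulfur to the saturated ring carbon breaks, to an open-chain thiocarbonyl compound with a cis middle double bond.

Look at the left side of the arrow. The reactant is a six-membered ring holding one sulfur atom and a bromophenyl group at its para position. Walk round it once: C1 is double-bonded to C6, C6 is singly bonded to C9, C9 to S8 and S8 to C2, C2 is double-bonded to C3, and C3 is singly bonded to C1. What is gone on the right side? S8-C9 breaks. What is new? No two atoms that stand apart in the reactant become bonded in the product; what you get are new double bonds. S8-C2 rises to a double bond. C9-C6 rises to a double bond. C1-C3 rises to a double bond. C6-C1 drops to a single bond. C3-C2 drops to a single bond. The product is an open chain, with S8 at one end, bonded to C2 alone, and C9 at the other end as a methylene group on C6. And what do the reacting carbons carry? C1 bears the bromophenyl group, C6, C3 and C2 bear one hydrogen each, and C9 bears two.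

Each reaction energy is taken between the reactant and the product, each at its lowest located minimum; both levels are run on one set of geometries, from B3LYP-D3(BJ)/def2-SVP; all energies are electronic energies in the gas phase. This step's reaction energy reads 13.2 kcal/mol at B3LYP/def2-SVP and 14.5 kcal/mol at B3LYP-D3(BJ)/def2-SVP: a shift of +1.3 kcal/mol. Within the class, over 290 counted steps, the median shift is +2.7 kcal/mol, with eight of ten between +1.4 kcal/mol and +4.0 kcal/mol; this step is among those counted and lies under that span. Given a further step of the class, add 2.7 kcal/mol to its reaction energy at B3LYP/def2-SVP to estimate the one at B3LYP-D3(BJ)/def2-SVP, give or take 1.3 kcal/mol (how far that span reaches from its median); what the margin covers is the shift's spread among the counted steps, not the error of either level. Applied to this step, the rule turns 13.2 kcal/mol into 15.9 kcal/mol (plus 2.7 kcal/mol); the calculation at B3LYP-D3(BJ)/def2-SVP has 14.5 kcal/mol, 1.4 kcal/mol away, outside the margin.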